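`NC(=O)[CH2:8]/[CH:10]=[CH:11]\[CH:9]=[CH:4]/[CH:1]=[CH2:3]>>NC(=O)/[CH:8]=[CH:10]/[CH:11]=[CH:9]\[CH:4]=[CH:1]/[CH3:3]`

`c1ccc(C[CH2:8]/[CH:10]=[CH:11]\[CH:9]=[CH:4]/[CH:1]=[CH2:3])cc1>>c1ccc(C/[CH:8]=[CH:10]/[CH:11]=[CH:9]\[CH:4]=[CH:1]/[CH3:3])cc1`

One class holds both reactions shown: taken from left to right as drawn, either one is a [1,7]-sigmatropic hydrogen shift.

The single change between the two structures is the group on C8: a carbamoyl group in the carbamoyl member, a benzyl group in the benzyl member. The left-hand side of each reaction is an open chain of seven carbons, running C8, C10, C11, C9, C4, C1, C3. There C8 is a saturated carbon bearing H8, the group and C10, and C3 is a methylene end. The right-hand side is the same chain with C8 as a doubly bonded carbon bearing the group, and C3 as a methyl end bearing the former H8. In both members, H8-C8 breaks and H8-C3 forms. C8-C10, C11-C9 and C4-C1 each rises to a double bond. C10-C11, C9-C4 and C1-C3 each drops to a single bond. The changed group sits directly on C8, an atom whose bonds change, on both sides of both reactions, at the opposite end of the chain from C3. In the carbamoyl member, the carbonyl carbon of the group is bonded to C8. In the benzyl member, the methylene carbon of the group is bonded to C8, and the benzene ring stands one carbon away from C8.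

A difference of 1.0 kcal/mol or less is too close to call; above that, the lower reaction energy is the more negative or less positive one; structures are not part of the comparison: reactants and products are those of B3LYP-D3(BJ)/def2-SVP, and so are the harmonic frequencies; only the kind of energy changes; level and medium stay B3LYP-D3(BJ)/def2-SVP and the gas phase; a reaction energy is, for both members, the difference between the reactant and the product, each at its lowest located minimum, left-hand side subtracted from right-hand side; each free energy is that of ideal gases at 1 atm and 298.15 K.

Taken in electronic energy, the reaction energy is -5.1 kcal/mol in the carbamoyl member's case and -1.9 kcal/mol in the benzyl member's: the carbamoyl member is lower in reaction energy by 3.2 kcal/mol.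

In free energy, -5.3 kcal/mol is computed as the reaction energy of the carbamoyl member, -3.5 kcal/mol as that of the benzyl member: a difference of 1.8 kcal/mol, and the carbamoyl member lies lower.

The benzyl member's reaction energy less the carbamoyl member's equals the energy of an exchange on paper, in which the benzyl member's reaction runs forwards and the carbamoyl member's backwards.

As the kind of energy changes, the carbamoyl member's reaction energy shifts by -0.2 kcal/mol, the benzyl member's by -1.6 kcal/mol: the difference goes from +3.2 kcal/mol to +1.8 kcal/mol, a change of 1.4 kcal/mol.

The count for this class covers 140 pairs built from 63 reactions: the median shift of a reaction energy is 0.3 kcal/mol in size, the median change of a difference 0.5 kcal/mol; eight in ten differences change by 0.8 kcal/mol or less; of 90 pairs with a lower member in electronic energy, that member is still the lower in free energy in 80, the other one in none, and the call is too close in 10; this pair is part of that count.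

For a pair of the class that was not counted, take the difference in free energy to be its value in electronic energy: within 0.8 kcal/mol of that value eight times out of ten; the lower member stays the lower in 80 of 90 pairs that can be ranked; for a single reaction energy the median shift, 0.3 kcal/mol, is not above the 0.5 kcal/mol by which a difference changes; the counts compare one setting with the other and give no verdict on the harmonic treatment.

The rule, applied to this pair, misses by 1.4 kcal/mol, outside the 0.8 kcal/mol allowed; the ranking is the same both times: the carbamoyl member lies lower in electronic energy and in free energy.

How often such an estimate holds was counted on some computed cases of the class; for further cases it may hold less often.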